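`[H]/N=[C:5](\[CH:2]=[N:6]\N)[C:9](C)(N)[CH3:8]`

Which bonds have to be made and broken among N6, H8, C8, C9 and C5 in `[H]/N=[C:5](\[CH:2]=[N:6]\N)[C:9](C)(N)[CH3:8]>>C[C:9](N)=[CH2:8].N=[C:5]=[CH:2][NH:6]N`?

What is called its class here: steps of two public data sets, computed anew, whose bonds form, break and change in order between the same elements and in the same pattern as this one's.

One bond forms and two break: N6-H8 forms, while C8-H8 and C9-C5 break. Three other bonds, C9-C8, C5-C2 and C2-N6, stay in place and change their order.

What stands at these atoms in the reactant, `[H]/N=[C:5](\[CH:2]=[N:6]\N)[C:9](C)([CH3:8])N`? The chain runs from N6 through C2 and C5 to C9. N6 is doubly bonded to C2 and carries an amino group. C2 bears one hydrogen. C5 carries a doubly bonded nitrogen with its own hydrogen, an imine group. C9 has four neighbours, none of them hydrogen: C5, C8, a methyl group and an amino group. C8 is itself a methyl carbon, and H8 is one of its three hydrogens. No atom carries a formal charge on either side of the reaction.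

Which atoms make up the ring? At the saddle point the reacting atoms H8, C8, C9, C5, C2 and N6 form a ring of six atoms.

What becomes of the piece around C9? C9-C8 rises to a double bond, which gives `[CH2:8]=[C:9](C)N`. C9 keeps its methyl and amino groups, and C8 is now a methylene end.

What becomes of the rest? C5-C2 rises to a double bond and C2-N6 drops to a single bond, which gives `N=[C:5]=[CH:2][NH:6]N`. C5 now stands between two double bonds, one to C2 and one to the imine nitrogen. N6 now bears the former H8 beside its amino group.

Gas phase, electronic energies, barriers from the minimum at the reactant end of the path; the geometries come from B3LYP-D3(BJ)/def2-SVP.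

At M06-2X/def2-TZVP this step's barrier is 70.1 kcal/mol, at ωB97M-V/def2-TZVP 71.8 kcal/mol: a move by +1.7 kcal/mol.

That move has a median of +1.7 kcal/mol in its class (41 steps computed alike) and runs from +0.6 kcal/mol to +2.3 kcal/mol in eight of ten: this step lies inside that span.

What to allow for on a next step of this class computed alike: 1.1 kcal/mol around the barrier at M06-2X/def2-TZVP with the class's median added, as in eight of ten or more of these steps.

On this step itself 70.1 kcal/mol with the median added gives 71.8 kcal/mol, 0.0 kcal/mol from the 71.8 kcal/mol at ωB97M-V/def2-TZVP: within that allowance; with nothing added the two barriers lie 1.7 kcal/mol apart; this step is one of the 41 steps counted.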